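What changes in this step, atom by atom, and what can I carry over to a further step of its class?

Start with the groups on the two reacting carbons, as drawn: `Brc1ccc([CH2:9][C:7][Cl:4])cc1>>Brc1ccc(/[CH:9]=[CH:7]\[Cl:4])cc1`.

As drawn, from left to right, this step is a 1,2-shift of hydrogen in a singlet carbene.

On the left, C7 carries Cl4 and is bonded to C9; it bears no hydrogen and has just these two bonds, which makes it the carbene centre. Its neighbour C9 is a methylene carbon that bears H9, a second hydrogen and the benzene ring. That ring has a bromine para to the side chain. On the right stands an alkene, in which C7 bears Cl4 and the former H9, while C9 bears the ring and the other hydrogen. The same atoms stand on both sides, so the two molecules are isomers, and both are neutral as drawn. The new bond on the product side is H9-C7, and the bond that is gone is H9-C9: H9 passes from C9 to C7. C9-C7, drawn single on the left, rises to a double bond on the right. The drawing places Cl4 and the ring on the same side of that double bond.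

Electronic energies in the gas phase are used throughout; the geometries come from B3LYP-D3(BJ)/def2-SVP and stay the same at both levels; a reaction energy is the difference between the reactant and the product, each at its lowest located minimum.

For this step the calculation gives a reaction energy of -62.3 kcal/mol at M06-2X/def2-TZVP and of -59.2 kcal/mol at ωB97M-V/def2-TZVP: the reaction energy shifts by +3.1 kcal/mol.

Among the 117 steps counted for this class, shifts run from +1.8 kcal/mol to +3.1 kcal/mol in eight cases of ten, with a median of +2.5 kcal/mol; this step is among those counted and lies at the upper end of that span.

With a further step of this class in hand, the estimate of the reaction energy at ωB97M-V/def2-TZVP is the value at M06-2X/def2-TZVP plus 2.5 kcal/mol, with a margin of 0.7 kcal/mol, as far as that span reaches from the median; that margin is on the change of level alone.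

Worked on this step, -62.3 kcal/mol plus 2.5 kcal/mol makes -59.8 kcal/mol, against -59.2 kcal/mol at ωB97M-V/def2-TZVP; the difference, 0.6 kcal/mol, is inside the margin.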